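On seeing `[H]/N=[C:2](/C)[CH:4](O)[C:7](=C)[OH:8]` drawn beside `C=[C:7]=[CH:4]O` and `[H]/N=[C:2](/C)[OH:8]`, the forecaster thought of a hydroxyl group handed from one carbon to another while the carbon chain is cut between them. What do the drawn structures themselves say? C2 is the imine carbon and carries a methyl group. C4 carries a hydroxyl group and joins C2 to C7. C7 carries the hydroxyl oxygen O8 and a terminal methylene group. In the step C2-O8 forms, C4-C2 breaks and C7-O8 breaks, and the reacting atoms form a ring of four atoms at the transition state.

How costly should such a step be? The forecaster reasoned that the changing bonds would all have to be partly made and unmade in a nearly square arrangement, with poor overlap between the migrating oxygen and the carbon receiving it. It reasoned that the imine nitrogen could take up electron density as the oxygen approaches, and that the hydroxyl group on C4 could feed the developing allene. The forecaster judged that cleaving a carbon-carbon bond while building a cumulated diene would still be demanding. On the geometry, the forecaster thought that the carbon-carbon bond would be the weakest and most polarizable of the breaking bonds, so that it should be stretched well past its normal length. The carbon-oxygen bond at the enol carbon was expected to be somewhat less extended. Breaking and making were pictured by the forecaster as roughly balanced, so the saddle point was expected near the middle of the path.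

What has to be known to test any of this? The geometry comes to hand before any energy. The carbon-carbon bond starts with C4-C2 at 1.54 Å at the reactant end of the path, and the optimised saddle point has C4-C2 at 1.84 Å at the transition state. For this bond, the forecast of 2.15 Å for C4-C2 is 0.31 Å longer than the calculated value. What of the bond between the enol carbon and its oxygen? The calculation starts it with C7-O8 at 1.35 Å at the reactant end of the path and carries it to C7-O8 at 1.91 Å at the transition state. The forecast of 1.95 Å for C7-O8 is 0.04 Å longer than the calculated value and counts as a hit. But the guess that C7-O8 would be less extended than C4-C2 does not hold.

Is this stationary point a true saddle? It has a single imaginary frequency of 678i cm-1, and of the stretching of the three forming and breaking bonds in the imaginary mode, C7-O8 makes up 50%.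

Now the height, which needs a convention: barriers are counted from the minimum at the reactant end of the path; unless something else is named they are given in electronic energy, in the gas phase, at ωB97M-V/def2-TZVP//B3LYP-D3(BJ)/def2-SVP. The climb comes out as a barrier in electronic energy above the minimum at the reactant end of the path at ωB97M-V/def2-TZVP//B3LYP-D3(BJ)/def2-SVP in the gas phase that comes to 90.4 kcal/mol. Set against that number, the blind forecast of 58.0 kcal/mol for the barrier in electronic energy above the minimum at the reactant end of the path at ωB97M-V/def2-TZVP//B3LYP-D3(BJ)/def2-SVP in the gas phase lies 32.4 kcal/mol under the calculated value.

One question is left: how far along are the bonds at the top? A measure must be fixed: by bond order is meant the Wiberg bond order in the IAO basis, by charge the IAO charge, at B3LYP-D3(BJ)/def2-SVP. On that measure C2-O8 has made 65% of its change in bond order at the transition state, and C4-C2 has made 41% of its change in bond order. Further, C7-O8 has made 66% of its change in bond order, and the three forming and breaking bonds have made 57% of their change in bond order on average. As to where the saddle point lies on the path, the blind forecast that the transition state would be central holds: this is a central transition state.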